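`COC[N:9]=[N+:1]=[N-:4].C/[CH:2]=[CH:8]/C1CCC1`

A methoxymethyl group sits on N9 of the azide, and the oxygen of that group stands one carbon away from N9. The alkene carries a methyl group on C2 and a cyclobutyl ring on C8, so each alkene carbon has one alkyl group and one hydrogen. Written out, the step is `COC[N:9]=[N+:1]=[N-:4].C/[CH:2]=[CH:8]/C1CCC1>>COC[N:9]1[N:1]=[N:4][C@H:2](C)[C@H:8]1C1CCC1`. The step drawn here, read from left to right, is a 1,3-dipolar cycloaddition of an azide to an alkene. Two bonds form: N9-C8 and N4-C2. C8-C2 drops to a single bond, and N9-N1 drops to a single bond. The product `COC[N:9]1[N:1]=[N:4][C@H:2](C)[C@H:8]1C1CCC1` has a ring of five atoms, three nitrogens and two carbons, with the methoxymethyl group still on N9.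

What should a chemist make of this before any numbers arrive? The forecaster judged both partners to be unactivated. It reasoned that the alkyl groups on C2 and C8 gave no polarisation to bring the barrier down. An internal trans alkene was expected to need a higher barrier than a terminal one. The forecaster thought the methoxymethyl group no strong activator. It expected the placing of N9 onto C8 with its cyclobutyl ring to add to the barrier. The forecaster concluded that each of these would keep the barrier up. It reasoned that the step would trade two pi bonds for two new single bonds and close a ring. The forecaster expected energy to be released, and it expected the ring closure and the alkyl groups to reduce that gain.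

One saddle point can carry several barrier numbers, each correct for its own method and medium, and this one is worth going through. From here on the figures come from the calculation, and unless the sentence names something else, read every energy as electronic energy at ωB97M-V/def2-TZVP on geometries from B3LYP-D3(BJ)/def2-SVP in the gas phase and every barrier as measured from the separated molecules. How high is the climb? The calculation finds a barrier that comes to 19.9 kcal/mol in electronic energy above the separated molecules at ωB97M-V/def2-TZVP//B3LYP-D3(BJ)/def2-SVP in the gas phase. The blind forecast of 24.0 kcal/mol for the barrier in electronic energy above the separated molecules at ωB97M-V/def2-TZVP//B3LYP-D3(BJ)/def2-SVP in the gas phase turned out 4.1 kcal/mol too high.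

Now the choice of method. Level after level on the same structures (the saddle point and the minima on both sides, from B3LYP-D3(BJ)/def2-SVP), the barrier in electronic energy above the separated molecules in the gas phase reads 12.3 kcal/mol at B3LYP-D3(BJ)/def2-SVP, 22.8 kcal/mol at M06-2X/def2-TZVP, 16.8 kcal/mol at ωB97X-D/def2-SVP, 21.8 kcal/mol at ωB97X-D/def2-TZVP and 19.9 kcal/mol at ωB97M-V/def2-TZVP. The method that made the geometries serves as the reference for the next comparisons. From B3LYP-D3(BJ)/def2-SVP to ωB97X-D/def2-SVP//B3LYP-D3(BJ)/def2-SVP the barrier, counted from the separated molecules, rises by 4.5 kcal/mol; both barriers are in electronic energy in the gas phase. From B3LYP-D3(BJ)/def2-SVP to ωB97X-D/def2-TZVP//B3LYP-D3(BJ)/def2-SVP the barrier, counted from the separated molecules, rises by 9.5 kcal/mol; both barriers are in electronic energy in the gas phase. From B3LYP-D3(BJ)/def2-SVP to M06-2X/def2-TZVP//B3LYP-D3(BJ)/def2-SVP the barrier, counted from the separated molecules, rises by 10.5 kcal/mol; both barriers are in electronic energy in the gas phase.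

Solvent comes last. For acetonitrile, going from the gas phase to a conductor-like polarizable continuum model of acetonitrile at B3LYP-D3(BJ)/def2-SVP, in electronic energy, raises the barrier, counted from the separated molecules, by 1.3 kcal/mol. The second acetonitrile model gives a separate answer: going from the gas phase to the SMD (solvation model based on density) continuum model of acetonitrile at B3LYP-D3(BJ)/def2-SVP, in electronic energy, moves the barrier, counted from the separated molecules, by 0.3 kcal/mol: the two values count as about the same. For toluene, going from the gas phase to a conductor-like polarizable continuum model of toluene at B3LYP-D3(BJ)/def2-SVP, in electronic energy, moves the barrier, counted from the separated molecules, by 0.8 kcal/mol: the two values count as about the same. The second toluene model reads the same way: going from the gas phase to the SMD (solvation model based on density) continuum model of toluene at B3LYP-D3(BJ)/def2-SVP, in electronic energy, moves the barrier, counted from the separated molecules, by 0.2 kcal/mol: the two values count as about the same.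

That leaves the question of where the step leads. The path ends with a -30.6 kcal/mol reaction energy in electronic energy between the minima at the two ends of the path at ωB97M-V/def2-TZVP//B3LYP-D3(BJ)/def2-SVP in the gas phase. The geometry's own method gives a -26.2 kcal/mol reaction energy in electronic energy between the minima at the two ends of the path at B3LYP-D3(BJ)/def2-SVP in the gas phase. The free partners and product show a -35.1 kcal/mol reaction energy in electronic energy between the separate, relaxed molecules of the two sides at ωB97M-V/def2-TZVP//B3LYP-D3(BJ)/def2-SVP in the gas phase. The blind forecast of -16.0 kcal/mol for the reaction energy in electronic energy between the separate, relaxed molecules of the two sides at ωB97M-V/def2-TZVP//B3LYP-D3(BJ)/def2-SVP in the gas phase turned out 19.1 kcal/mol too high.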